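`CC/[CH:2]=[N+:7](/C)[O-:4].C[C:9](C(=O)C(F)(F)F)=[CH2:8]`

C2 carries an ethyl group and a hydrogen and stands in a double bond to N7. N7 carries a methyl group and O4, and the drawing places a formal positive charge on N7 and a formal negative charge on O4. In the other partner, C9 carries a methyl group and a trifluoroacetyl group and stands in a double bond to C8, a methylene end. The reaction as drawn is `CC/[CH:2]=[N+:7](/C)[O-:4].C[C:9](C(=O)C(F)(F)F)=[CH2:8]>>CC[C@H:2]1[N:7](C)[O:4][CH2:8][C@@:9]1(C)C(=O)C(F)(F)F`. As drawn, from left to right, this step is a 1,3-dipolar cycloaddition of a nitrone to an alkene.

A comparison of the two sides of the drawing gives the bonds that change. C2-C9 forms, and this new bond links the carbon bearing the ethyl group to the carbon bearing the methyl and trifluoroacetyl groups. O4-C8 forms, and this new bond links the oxygen to the methylene end. C2-N7 drops to a single bond, and C9-C8 drops to a single bond. The drawn product has a ring of five atoms, C2, N7, O4, C8 and C9, and it carries no formal charges. In that ring N7 keeps its methyl group, C2 keeps its ethyl group and C9 keeps both of its substituents, so C9 has four carbon neighbours. The drawing also fixes the configuration at C2 and at C9. The optimised transition state has the reacting atoms in a ring of five atoms; it is exo, with trifluoroacetyl as the reference group on the alkene, and s-cis, the carbonyl group on C9 having its oxygen on the same side of its bond to C9 as the double bond C9-C8.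

Two conventions apply along the path. Unless something else is named, barriers are counted from the complex of the two partners and given in electronic energy, in the gas phase, at B3LYP-D3(BJ)/def2-SVP. The charges are IAO charges and the bond orders are of Wiberg's kind, in the IAO basis. The distances to look at are those of C2-C9 and O4-C8, the two forming bonds. At 2% of the stretch of the path in which the bonds change, the electronic energy at B3LYP-D3(BJ)/def2-SVP in the gas phase is 3.6 kcal/mol above the complex of the two partners, with C2-C9 at 2.95 Å (bond order 0.03), O4-C8 at 2.44 Å (0.10).

Where does the transition state lie? The transition state is reached at 50% of the stretch of the path in which the bonds change. How high does it stand? The calculation gives a 13.8 kcal/mol barrier at B3LYP-D3(BJ)/def2-SVP in the gas phase, in electronic energy, above the complex of the two partners. Beside it stands a 15.7 kcal/mol barrier at ωB97M-V/def2-TZVP//B3LYP-D3(BJ)/def2-SVP in the gas phase, in electronic energy, above the complex of the two partners. How far have the two forming bonds come at the transition state? At the transition state the two forming bonds stand, on average, at 42% of their change in bond order; under 40% counts as early and over 60% as late, so it is central; the per cent of the stretch measures something else, the place on the way. The path runs in one stage.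

Then the bonds to look at are once more C2-C9 and O4-C8. At 97% of the stretch of the path in which the bonds change, the electronic energy at B3LYP-D3(BJ)/def2-SVP in the gas phase is 5.4 kcal/mol below the complex of the two partners, with C2-C9 at 1.75 Å (bond order 0.82), O4-C8 at 1.46 Å (0.93). At 97% of that stretch the path is not yet at its end: the energy there lies 7.7 kcal/mol above the minimum at the product end of the path. The step has a reaction energy of -13.1 kcal/mol at B3LYP-D3(BJ)/def2-SVP in the gas phase, in electronic energy, between the minima at the two ends of the path.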